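`[H]/N=[CH:1]\[O:3]C/[C:9](C)=[CH:2]\N`

Which atoms make up the ring in which the bonds of this step change, and what does the calculation say of its barrier?

Start with that ring: at the saddle point the reacting atoms C1, C2, C9 and O3 form a ring of four atoms, in the step `[H]/N=[CH:1]\[O:3]C/[C:9](C)=[CH:2]\N>>[H]/N=[CH:1]\[CH:2](N)[C:9]1(C)C[O:3]1`. The steps of one class all share one pattern of changing bonds between the same elements; in this step a carbon-carbon bond forms, a carbon-oxygen bond forms, a carbon-oxygen bond breaks and a carbon-carbon double bond becomes a single bond; the members are steps that start from one molecule, taken from a public data set and computed anew. The class takes in which changing bonds share an atom and leaves out all else in a structure; in size the members go up to 10 non-hydrogen atoms.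

Now take the reactant along its chain. C1 is a carbon with one hydrogen, joined by a double bond to a nitrogen that bears a hydrogen of its own, and by a single bond to O3. O3 has its second bond to a methylene carbon, and that methylene is attached to C9. C9 bears a methyl group and is joined by a double bond to C2. C2 carries an amino group and one hydrogen. The reactant as drawn has no ring.

C1-O3 breaks and C1-C2 forms, so C1 exchanges O3 for C2 as its neighbour. C9-O3 forms, and C9-C2 drops to a single bond. What is new in the product, `[H]/N=[CH:1]\[CH:2](N)[C:9]1(C)C[O:3]1`, is a ring of three atoms, an oxirane made of O3, C9 and the methylene carbon. C2 now bears C1, C9, its amino group and one hydrogen.

One level throughout, B3LYP-D3(BJ)/def2-SVP, gas phase, geometries and harmonic frequencies included; in this class one molecule passes through the saddle point; each barrier is taken from the minimum at the reactant end of the path. Vibrations keep half a quantum each even at absolute zero: the zero-point energy; its change on the way to the saddle point goes into the barrier. This step's barrier is 82.1 kcal/mol in electronic energy and 78.2 kcal/mol with zero-point energy: a correction of -3.9 kcal/mol. 120 steps counted for the class: a median correction of -2.5 kcal/mol, four in five between -3.4 kcal/mol and -1.7 kcal/mol; this step's correction lies under that range. With 2.5 kcal/mol taken off, the electronic barrier met the barrier with zero-point energy within 0.9 kcal/mol in at least four of five counted steps; the same serves for a further step of the class. The rule's answer for this step is 79.6 kcal/mol, the calculated barrier 78.2 kcal/mol; they part by 1.4 kcal/mol: outside the margin.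

How often such an estimate holds was counted on some computed cases of the class; for further cases it may hold less often.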